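`CO[C:5]1=[N:7][C@@H:3](c2cccnc2)[CH2:9]1`

A methoxy group on C5, a pyridine ring on C3, two hydrogens on C9: that is what sits on the reacting atoms of `CO[C:5]1=[N:7][C@@H:3](c2cccnc2)[CH2:9]1`. N7 carries no substituent at all and is bonded to C5 and C3 alone. C3 also has one hydrogen, and the pyridine ring is attached to it through the ring carbon meta to the pyridine nitrogen. That pyridine nitrogen is not one of the reacting atoms.

Note to self on the skeleton: the reactant has one four-membered ring of three carbons and one nitrogen, with one carbon-nitrogen double bond inside the ring. Going round it: C5 to N7 by the double bond, N7 to C3, C3 to C9, C9 back to C5. So C9 and N7 both stand between the methoxy-bearing carbon and the pyridine-bearing carbon, on opposite sides of the ring. C3 has four different neighbours and is a stereocentre as drawn.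

The step as a whole is `CO[C:5]1=[N:7][C@@H:3](c2cccnc2)[CH2:9]1>>CO[C:5](/[N:7]=[CH:3]/c1cccnc1)=[CH2:9]`. C9-C3 breaks, and the four-membered ring is gone. In the same step C9-C5 rises to a double bond, N7-C3 rises to a double bond, and C5-N7 drops to a single bond. No hydrogen moves, so the product is an isomer of the reactant.

The product, `[CH2:9]=[C:5](/[N:7]=[CH:3]/c1cccnc1)OC`, is an open chain of four atoms in a row, C9, C5, N7, C3, with a double bond at each end and a single bond in the middle. The methoxy group stays on C5, which now carries C9 as a terminal methylene with its two hydrogens. The pyridine ring stays on C3, which keeps its one hydrogen and is now an imine carbon. C3 has three neighbours now, so the stereocentre of the reactant is gone, and the N7-C3 double bond is drawn with C5 and the pyridine ring trans across it.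

A card of this reaction's class is counted over 41 reactions that we have computed ourselves, each with a path that joins its two ends; each is, as drawn, a four-electron ring opening of a 1-azetine; all of them are computed here along the path that forms the new carbon-nitrogen double bond in the (E) form, and start from a 2-methoxy-1-azetine with a group at position 4. Energies are electronic energies at ωB97M-V/def2-TZVP//B3LYP-D3(BJ)/def2-SVP in the gas phase; a barrier counts from the minimum at the reactant end of the path. On the card the middle eight tenths of the barriers run from 27.7 kcal/mol to 38.9 kcal/mol, around a median of 34.8 kcal/mol. How far such an estimate carries, the members show: left out in turn and given the median of the others, they are missed by 2.9 kcal/mol on the mean; for 54% of them the estimate lies within two kcal/mol. Made without this reaction, the estimate is 34.8 kcal/mol. Its calculated barrier is 34.1 kcal/mol. That lies inside the span of the card's middle eight tenths. The estimate missed by 0.7 kcal/mol, too high; that is smaller than the card's mean error of 2.9 kcal/mol. At the saddle point, for C9-C3 eight of ten of the card's reactions have 2.12 Å to 2.17 Å, the card estimates 2.16 Å, and the calculation gives 2.16 Å. By how far its bonds have changed, this is a central transition state.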